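`C[Si](C)(C)O[C@H]1C[C@:5]2(C)[N:2]=[N:1][C@H:3]1[N:8]=[N:9]2`

Start with what you can see on the page. What sits on the reacting atoms? C5 is a bridgehead carbon that carries a methyl group, and C3 is a bridgehead carbon that carries a hydrogen. Next to C3 stands the ring carbon with the trimethylsilyl ether oxygen, and a methylene group links that carbon to C5. Two azo units span the bridgeheads: N2 and N1 on one side, N9 and N8 on the other.

Written out, the step is `C[Si](C)(C)O[C@H]1C[C@:5]2(C)[N:2]=[N:1][C@H:3]1[N:8]=[N:9]2>>C[Si](C)(C)O[C@H]1C[C:5](C)=[N:2][N:1]=[CH:3]1.[N:8]#[N:9]`. The step drawn here, read from left to right, is a retro-Diels-Alder loss of dinitrogen from the bicyclic adduct of an azine and an alkene.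

Which bonds go? C5-N9 and N8-C3 break, and N8 and N9 leave as dinitrogen. In the ring that stays behind, C5-N2 and C3-N1 rise to double bonds, and N1-N2 drops to a single bond.

What would you predict from this alone? The forecaster reasoned that the bicyclic framework left the reactant high in energy. The forecaster expected the triple bond of dinitrogen to form as the carbon-nitrogen bonds lengthened, so the extrusion should be easy. The forecaster expected a downhill reaction from three gains: stable dinitrogen, relief of the bicycle and a new conjugated azine.

So how high is the climb? One convention comes first: unless something else is named, an energy here is an electronic energy at ωB97M-V/def2-TZVP on geometries from B3LYP-D3(BJ)/def2-SVP in the gas phase, and a barrier is counted from the reactant at its lowest located minimum. The saddle point gives you a barrier in electronic energy above the reactant at its lowest located minimum at ωB97M-V/def2-TZVP//B3LYP-D3(BJ)/def2-SVP in the gas phase that comes to 11.9 kcal/mol. On the height of this climb, the blind forecast of 14.0 kcal/mol for the barrier in electronic energy above the reactant at its lowest located minimum at ωB97M-V/def2-TZVP//B3LYP-D3(BJ)/def2-SVP in the gas phase lies 2.1 kcal/mol over the calculated value.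

Now walk through the kinds of energy, one at a time. With zero-point vibrations included, you have a barrier in electronic energy with zero-point energy above the reactant at its lowest located minimum at ωB97M-V/def2-TZVP//B3LYP-D3(BJ)/def2-SVP in the gas phase that comes to 10.1 kcal/mol. Enthalpy comes next, with a barrier in enthalpy above the reactant at its lowest located minimum at ωB97M-V/def2-TZVP//B3LYP-D3(BJ)/def2-SVP in the gas phase that comes to 10.3 kcal/mol. The harmonic treatment brings you to a barrier in free energy (harmonic, 1 atm) above the reactant at its lowest located minimum at ωB97M-V/def2-TZVP//B3LYP-D3(BJ)/def2-SVP in the gas phase that comes to 9.7 kcal/mol. On the molar standard state, the calculation has a barrier in free energy (harmonic, 1 M) above the reactant at its lowest located minimum at ωB97M-V/def2-TZVP//B3LYP-D3(BJ)/def2-SVP in the gas phase that comes to 9.7 kcal/mol.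

What is the treatment of low modes after Grimme? Each vibration's entropy is placed between that of a harmonic oscillator and that of a free rotor, the softer the vibration the closer to the rotor, while zero-point energy and enthalpy stay harmonic. This treatment yields a barrier in free energy (low modes after Grimme, 1 atm) above the reactant at its lowest located minimum at ωB97M-V/def2-TZVP//B3LYP-D3(BJ)/def2-SVP in the gas phase that comes to 9.8 kcal/mol. Its molar counterpart is a barrier in free energy (low modes after Grimme, 1 M) above the reactant at its lowest located minimum at ωB97M-V/def2-TZVP//B3LYP-D3(BJ)/def2-SVP in the gas phase that comes to 9.8 kcal/mol.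

Where does the count start? A second zero is available, and with it you have a barrier in electronic energy above the minimum at the reactant end of the path at ωB97M-V/def2-TZVP//B3LYP-D3(BJ)/def2-SVP in the gas phase that comes to 11.9 kcal/mol.

And where does the step lead? The path ends with a -37.4 kcal/mol reaction energy in electronic energy between the minima at the two ends of the path at ωB97M-V/def2-TZVP//B3LYP-D3(BJ)/def2-SVP in the gas phase. A second method gives a -35.6 kcal/mol reaction energy in electronic energy between the minima at the two ends of the path at B3LYP-D3(BJ)/def2-SVP in the gas phase. Then comes a -34.9 kcal/mol reaction energy in electronic energy between the separate, relaxed molecules of the two sides at ωB97M-V/def2-TZVP//B3LYP-D3(BJ)/def2-SVP in the gas phase. The blind forecast of -55.0 kcal/mol for the reaction energy in electronic energy between the separate, relaxed molecules of the two sides at ωB97M-V/def2-TZVP//B3LYP-D3(BJ)/def2-SVP in the gas phase lies 20.1 kcal/mol under the calculated value.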